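`Cl[C:7]#[N+:3][N-:1]c1ccccc1.OC[C:9]#[CH:8]`

C7 and N1 of `Cl[C:7]#[N+:3][N-:1]c1ccccc1` each have to take up a new bond to one of the two triple-bonded carbons of `OC[C:9]#[CH:8]`, C8 and C9. No bond has to break outright and no atom leaves: the triple bonds C7-N3 and C8-C9 stay in place as links of a new ring, and N3-N1 stays too. C7 carries the chlorine, N1 carries the phenyl ring, and N3 stands between them. C9 carries the hydroxymethyl group, and C8 carries a hydrogen.

Two pairings are open, and their names say where C9, the substituted carbon, goes. On the substituted carbon at nitrogen path, C7-C8 and N1-C9 form, as drawn in `Cl[C:7]#[N+:3][N-:1]c1ccccc1.OC[C:9]#[CH:8]>>OC[c:9]1[n:1](-c2ccccc2)[n:3][c:7](Cl)[cH:8]1`. C9 ends up bonded to N1, and the product is `OC[c:9]1[cH:8][c:7](Cl)[n:3][n:1]1-c1ccccc1`. On the substituted carbon at carbon path, C7-C9 and N1-C8 form, as drawn in `Cl[C:7]#[N+:3][N-:1]c1ccccc1.OC[C:9]#[CH:8]>>OC[c:9]1[c:7](Cl)[n:3][n:1](-c2ccccc2)[cH:8]1`. C9 ends up bonded to C7, the carbon with the chlorine, and the product is `OC[c:9]1[cH:8][n:1](-c2ccccc2)[n:3][c:7]1Cl`. Each pairing closes a five-membered ring of N1, N3, C7, C8 and C9.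

What is open? How much of their change have the new bonds made at each transition state, how high is each barrier, and what sets the two transition states apart?

Take the transition states. At each of them the reacting atoms form a ring of five atoms. How much of its change has each new bond made there? By bond order is meant the Wiberg bond order in the IAO basis, at B3LYP-D3(BJ)/def2-SVP. C7-C8 has made 17% of its change in bond order at the transition state of the substituted carbon at nitrogen path, and N1-C9 has made 9% of its change in bond order. Turning to the other pairing, C7-C9 has made 15% of its change in bond order at the transition state of the substituted carbon at carbon path, and N1-C8 has made 12% of its change in bond order.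

How high are the two barriers? Both paths start from the same two molecules, `ClC#[N+][N-]c1ccccc1` and `C#CCO`. Unless the sentence names something else, read every energy as electronic energy at ωB97M-V/def2-TZVP on geometries from B3LYP-D3(BJ)/def2-SVP in the gas phase and every barrier as measured from the separated molecules. Going from the substituted carbon at nitrogen path to the substituted carbon at carbon path raises the barrier in electronic energy above the separated molecules at ωB97M-V/def2-TZVP//B3LYP-D3(BJ)/def2-SVP in the gas phase by 3.3 kcal/mol, from 1.0 kcal/mol to 4.3 kcal/mol.

What verdict do these barriers give? The substituted carbon at nitrogen path is favoured over the substituted carbon at carbon path, of the paths computed.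

What of the two products, each set against the same starting pair? The reaction energy in electronic energy between the separate, relaxed molecules of the two sides at ωB97M-V/def2-TZVP//B3LYP-D3(BJ)/def2-SVP in the gas phase on the substituted carbon at nitrogen path, -118.6 kcal/mol, and that on the substituted carbon at carbon path, -117.7 kcal/mol, are about the same.

What sets the transition states apart? Begin with the overall bond change that each has made. The mean share of their change in bond order that the two forming bonds have made at the transition state of the substituted carbon at nitrogen path, 13%, and that at the transition state of the substituted carbon at carbon path, 13%, are about the same. As for their place on the path, the transition state is early in both paths.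

Next comes the balance between the two new bonds of each path, which the calculation expresses as a synchronicity. The synchronicity at the transition state of the substituted carbon at carbon path, 0.92, is larger than that at the transition state of the substituted carbon at nitrogen path, 0.70. Read bond by bond, at the transition state of the substituted carbon at carbon path, C7-C9 and N1-C8 are about equally far along.

One question is left: what do the barriers look like at the level that supplied the geometries? The barrier in electronic energy above the separated molecules at B3LYP-D3(BJ)/def2-SVP in the gas phase on the substituted carbon at carbon path, 0.4 kcal/mol, is higher than that on the substituted carbon at nitrogen path, -6.6 kcal/mol.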